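`C[N+:3]([C-:7](c1cccc(F)c1)[CH:4]=[CH2:9])=[CH2:1]`

A methyl group sits on N3, a fluorophenyl ring sits on C7, and a vinyl arm runs from C7 through C4 to C9, in the reaction as drawn: `C[N+:3]([C-:7](c1cccc(F)c1)[CH:4]=[CH2:9])=[CH2:1]>>C[N:3]1[C:7](c2cccc(F)c2)=[CH:4][CH2:9][CH2:1]1`. As drawn, from left to right, this step is a 1,5-electrocyclisation of a C-vinyl azomethine ylide.

What does the reactant hold? Its reacting atoms form an open chain in the order C1, N3, C7, C4, C9, with double bonds drawn at both ends of that chain. N3 carries the formal positive charge and is bonded to three carbons: the methyl carbon, C1 and C7. C7 carries the formal negative charge and has no hydrogen; its three neighbours are N3, C4 and a carbon of the fluorophenyl ring. The fluorine stands meta to that ring carbon.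

What sits at the two ends of the chain? C1 and C9 are both methylene ends, each with two hydrogens and no other substituent. C4, next to C9, bears one hydrogen.

Which bonds change? C1 and C9 are the atoms that meet, and C1-C9 forms. It is the one bond in the drawing that has no counterpart in the reactant. N3-C1 drops to a single bond. C4-C9 drops to a single bond. C7-C4 rises to a double bond. No bond in the drawing breaks outright, and no hydrogen changes its place.

What is new in the product? The product, `C[N:3]1[CH2:1][CH2:9][CH:4]=[C:7]1c1cccc(F)c1`, has a five-membered ring containing the nitrogen. C7 now bears a double bond to C4 beside its fluorophenyl ring, and both formal charges are gone.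

Counted from the reactant at its lowest located minimum: electronic energies, gas phase, geometries from B3LYP-D3(BJ)/def2-SVP throughout. Between B3LYP-D3(BJ)/def2-SVP and B3LYP-D3(BJ)/def2-TZVP this step's barrier moves by +0.4 kcal/mol: from 10.7 kcal/mol to 11.1 kcal/mol. For that change the class's median is +0.5 kcal/mol over 93 steps computed alike; eight of ten lie between +0.3 kcal/mol and +1.0 kcal/mol; this step lies inside that span. Between B3LYP-D3(BJ)/def2-SVP and B3LYP-D3(BJ)/def2-TZVP the class's median move is small, +0.5 kcal/mol: on a next step of this class computed alike it is the allowance that counts: 0.5 kcal/mol around the barrier at B3LYP-D3(BJ)/def2-SVP with the median added, as in eight of ten or more of these steps. This step's own sum, 11.2 kcal/mol, misses its barrier at B3LYP-D3(BJ)/def2-TZVP by 0.1 kcal/mol: within the allowance; with nothing added the two barriers lie 0.4 kcal/mol apart; this step is one of the 93 steps counted.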